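Notes on this one, structures first: `S(C1CS[C@H]2N(C(=O)[C@H]2NC(/C(c2nc(N)sc2)=N\O)=O)C=1C(O)=O)c1nc(nc(OC[CH:1]=[CH2:7])[c:4]1)N>>O=C1[C@@H](NC(/C(=N\O)c2csc(N)n2)=O)[C@@H]2N1C(=C(Sc1[c:4]3c(nc(N)n1)OC[CH:1][CH2:7]3)CS2)C(=O)O`. C4 is the pyrimidine ring carbon that carries the unpaired electron. One ring neighbour of C4 bears the allyloxy group, and the other bears the sulfur that links the ring to the fused beta-lactam unit. An amino group sits on the ring carbon between the two ring nitrogens. In the allyl group, the oxygen is bonded to a methylene, that methylene to C1, and C1 by a double bond to C7, the terminal methylene end.

What has to change? C7-C4 forms, and C7-C1 turns into a single bond. In the product, the unpaired electron sits on C1, inside the new ring. The reaction is a six-membered ring closure by an aryl radical onto an allyl group.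

Open questions: how far apart are C7 and C4 in the transition structure, and how long is C7-C1 there, set against the reactant? The optimised reactant has a C7-C1 length of 1.32 Å in the path's first minimum. The saddle point has C7-C4 at 2.32 Å at the saddle point, next to C7-C1 measuring 1.35 Å in the transition state. The product structure has C7-C4 measuring 1.51 Å at the path's product end, beside C7-C1 of length 1.48 Å at the product end of the path.

Now the energies: how large is the barrier, and where does the step come out? Note for later: barriers count from the minimum at the start of the path, as gas-phase electronic energy. Both energies and geometries were computed with the neural network potential OrbMol v2. The calculation assigns this ring closure a barrier that comes to 5.7 kcal/mol. The balance of the step is a reaction energy of -40.2 kcal/mol from one end of the path to the other. One initial conformer underlies the barrier. The potential imitates ωB97M-V/def2-TZVPD.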